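`F/[CH:5]=[CH:4]/[CH:8]=[CH2:9].C=CC(=O)[CH:6]=[CH2:7]`

Let us begin with the bonds. Two new bonds have to be made: C9-C6 forms and C5-C7 forms. You can read them off the labelled reaction, `F/[CH:5]=[CH:4]/[CH:8]=[CH2:9].C=CC(=O)[CH:6]=[CH2:7]>>C=CC(=O)[C@@H:6]1[CH2:9][CH:8]=[CH:4][C@H:5](F)[CH2:7]1`. The diene `F/[CH:5]=[CH:4]/[CH:8]=[CH2:9]` carries a fluorine atom on C5, and its other end is the methylene carbon C9. The partner `C=CC(=O)[CH:6]=[CH2:7]` offers one of its two vinyl groups, C6 and C7, with the carbonyl carbon attached to C6. What happens to the double bonds? C9-C8 drops to a single bond, C4-C5 drops to a single bond, and C6-C7 drops to a single bond. Between them, C8-C4 rises to a double bond. The drawn product `C=CC(=O)[C@@H:6]1[CH2:9][CH:8]=[CH:4][C@H:5](F)[CH2:7]1` is a cyclohexene that holds fluorine and the acyl group on two ring carbons with C7 between them.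

At the saddle point the reacting atoms form a ring of six atoms, and the arrangement located is endo, with the diene s-cis. Now you need an energy, and an energy needs a convention. Here it is: the level is B3LYP-D3(BJ)/def2-SVP in the gas phase and the energies are given in electronic energy, unless something else is named; a barrier is counted from the separated molecules.

How high is the barrier at the level of the geometries? The optimised structures yield an 8.4 kcal/mol barrier in electronic energy above the separated molecules at B3LYP-D3(BJ)/def2-SVP in the gas phase. And what does the ring closure release? The same structures show a reaction energy in electronic energy between the separate, relaxed molecules of the two sides at B3LYP-D3(BJ)/def2-SVP in the gas phase that comes to -46.2 kcal/mol.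

Now keep those geometries, saddle point and minima alike, and ask each other level for single points. What remains once the dispersion term is left out? You then have an 18.2 kcal/mol barrier in electronic energy above the separated molecules at B3LYP/def2-SVP//B3LYP-D3(BJ)/def2-SVP in the gas phase. Stated as a difference, at B3LYP-D3(BJ)/def2-SVP, in electronic energy, the D3(BJ) dispersion term lowers the barrier, counted from the separated molecules, by 9.7 kcal/mol.

Next, keep the dispersion term and change the basis set. What do you read now? The single points come to a 12.1 kcal/mol barrier in electronic energy above the separated molecules at B3LYP-D3(BJ)/def2-TZVP//B3LYP-D3(BJ)/def2-SVP in the gas phase. Against the starting level, in electronic energy in the gas phase, the change from B3LYP-D3(BJ)/def2-SVP to B3LYP-D3(BJ)/def2-TZVP//B3LYP-D3(BJ)/def2-SVP raises the barrier, counted from the separated molecules, by 3.6 kcal/mol.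

Go back to the original basis set and exchange the functional. This time the result is a 6.7 kcal/mol barrier in electronic energy above the separated molecules at PBE0-D3(BJ)/def2-SVP//B3LYP-D3(BJ)/def2-SVP in the gas phase. For this pair of levels, in electronic energy in the gas phase, the change from B3LYP-D3(BJ)/def2-SVP to PBE0-D3(BJ)/def2-SVP//B3LYP-D3(BJ)/def2-SVP lowers the barrier, counted from the separated molecules, by 1.7 kcal/mol.

One level is left, with its own functional and its own basis set. There the calculation finds a 14.7 kcal/mol barrier in electronic energy above the separated molecules at ωB97X-D/6-311+G(d,p)//B3LYP-D3(BJ)/def2-SVP in the gas phase. As for its shift, in electronic energy in the gas phase, the change from B3LYP-D3(BJ)/def2-SVP to ωB97X-D/6-311+G(d,p)//B3LYP-D3(BJ)/def2-SVP raises the barrier, counted from the separated molecules, by 6.3 kcal/mol.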